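What the forecaster could see were the structures and the bonds that change; what it could not see was any number of the calculation. The drawn step is `O=[c:9]1[o:6][n:1][c:2](-[c:8]2ccc(-c3ccc(Cl)cc3)s2)[o:7]1>>O=[C:9]=[O:6].Clc1ccc(-c2cc[c:8]([N:1]=[C:2]=[O:7])s2)cc1`.

The reactant ring has five atoms: C9, O6, N1, C2 and O7. C2 carries C8, a carbon of a five-membered sulfur ring, and that sulfur ring bears a chlorophenyl group on its other carbon next to sulfur. In the products N1 stands between C8 and C2, and O7 stays on C2 in the isocyanate group. C9 leaves with O6 and its carbonyl oxygen as carbon dioxide. Four bonds change as drawn: C8-N1 forms, while C8-C2, N1-O6 and C9-O7 break.

The step drawn here, read from left to right, is a loss of carbon dioxide from a dioxazolone to an isocyanate (the Lossen type).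

How high should the barrier be? The forecaster reasoned that C8 could support partial positive character as it bridged C2 and N1. It argued that this should lower the barrier compared with a simple alkyl group on the move. The forecaster reasoned that the nitrogen-oxygen bond would have to be largely broken before the shift became favourable, and that the ring carbon-oxygen bond would have to be loosened too. It thought that this would cost energy. The forecaster inferred a figure for the barrier from these two opposing pulls.

What should the migration look like at the transition state? The forecaster pictured C8-C2 stretched past a normal single bond but unbroken, and it pictured C8-N1 as partly formed at that point.

Where on the path should that point lie? The forecaster argued that a large driving force would keep the transition state from resembling the products. It argued that the substantial nitrogen-oxygen cleavage would keep it away from the reactant side. The forecaster concluded that the transition state should lie in the middle of the path.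

The energies settle the first of these questions. In what comes next, energies are given in electronic energy at ωB97M-V/def2-TZVP//B3LYP-D3(BJ)/def2-SVP in the gas phase and a barrier is counted from the reactant at its lowest located minimum, unless something else is named. The balance of the whole step comes to a reaction energy of -35.6 kcal/mol at ωB97M-V/def2-TZVP//B3LYP-D3(BJ)/def2-SVP in the gas phase, in electronic energy, between the separate, relaxed molecules of the two sides. For the climb itself, one set of structures, the saddle point and the minima on both sides as optimised at B3LYP-D3(BJ)/def2-SVP, gives a barrier in electronic energy above the reactant at its lowest located minimum in the gas phase of 40.3 kcal/mol at B3LYP-D3(BJ)/def2-SVP, 51.4 kcal/mol at M06-2X/6-31G(d), 48.2 kcal/mol at ωB97X-D/def2-SVP, 45.1 kcal/mol at ωB97X-D/def2-TZVP and 44.2 kcal/mol at ωB97M-V/def2-TZVP. The blind forecast of 31.0 kcal/mol for the barrier in electronic energy above the reactant at its lowest located minimum at ωB97M-V/def2-TZVP//B3LYP-D3(BJ)/def2-SVP in the gas phase was 13.2 kcal/mol too low.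

The second question concerns the migrating carbon, and the N1 side comes up now. The path ends at a C8-N1 distance of 1.37 Å at the product end of the path, and the saddle point has a C8-N1 distance of 2.11 Å at the transition state. The forecast of 2.05 Å for C8-N1 was 0.06 Å too short, which counts as a hit.

The C2 side is the other half of the same question. The path opens with a C8-C2 distance of 1.44 Å at the reactant end of the path, and the saddle point has a C8-C2 distance of 1.50 Å at the transition state. The forecast of 1.85 Å for C8-C2 was 0.35 Å too long.

The two ring bonds that release carbon dioxide complete the geometry. The reactant holds an N1-O6 distance of 1.41 Å at the reactant end of the path and a C9-O7 distance of 1.38 Å. The saddle point holds an N1-O6 distance of 1.95 Å at the transition state and a C9-O7 distance of 2.02 Å.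

What remains is the electronic side of the saddle point and its place on the path. Here, charges are IAO charges and bond orders are Wiberg bond orders in the IAO basis, at B3LYP-D3(BJ)/def2-SVP. The oxygen that stays in the isocyanate group carries a charge of -0.30 e on O7 at the reactant end of the path and a charge of -0.46 e on O7 at the transition state. The oxygen that leaves with C9 carries a charge of -0.21 e on O6 at the reactant end of the path and a charge of -0.32 e on O6 at the transition state.

Two bonds that survive into the products deserve a look as well, one in each product. The saddle point has C2-O7 with a bond order of 1.46 at the transition state and O6-C9 with a bond order of 1.64.

The four bonds of the drawing come last, taken in pairs. For the pair at the migrating carbon, C8-N1 has covered 17% of the way to its product bond order, and C8-C2 has covered 18% of the way to its product bond order. For the pair in the ring, N1-O6 has covered 66% of the way to its product bond order, and C9-O7 has covered 74% of the way to its product bond order. On average the four forming and breaking bonds stand at 44% of their change in bond order, and the calculation reports a synchronicity of 0.60 at the transition state. Along the path the bonds change in one stage. The blind forecast that the transition state would be central holds: this is a central transition state.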